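Notes to self, reading the drawing. In the triazine `C[Si](C)(C)O[c:6]1nc[cH:5][n:2][n:4]1`, a six-membered ring with three nitrogens, C6 bears the trimethylsilyloxy group through its oxygen and stands between N4 and the unlabelled ring nitrogen. C5 bears a hydrogen and stands between N2 and an unlabelled ring carbon. N2 and N4 are bonded to each other, and they link C5 to C6 along one side of the ring. In bromoacetylene `[CH:7]#[C:1]Br`, C1 bears the bromine and C7 a hydrogen. The step as drawn: `C[Si](C)(C)O[c:6]1nc[cH:5][n:2][n:4]1.Br[C:1]#[CH:7]>>C[Si](C)(C)O[c:6]1nc[cH:5][cH:7][c:1]1Br.[N:2]#[N:4]`. The step drawn here, read from left to right, is a Diels-Alder reaction of a triazine or pyridazine with an alkyne in which dinitrogen leaves in the same kinetic step. From the saddle point the path followed at this level leads down to the aromatic ring and dinitrogen and passes the bicyclic adduct's geometry without stopping at a minimum. C6-C1 forms and C5-C7 forms, joining the alkyne carbons to the triazine. C6-N4 breaks and N2-C5 breaks, and N2 and N4 depart as dinitrogen `N#N`. New in `C[Si](C)(C)O[c:6]1nc[cH:5][cH:7][c:1]1Br` is the pyridine ring, where C1 bears the bromine and stands beside the oxygen-bearing C6, and C7, with its hydrogen, is bonded to C5. On geometries from B3LYP-D3(BJ)/def2-SVP throughout: electronic energies in the gas phase, with barriers from the separated molecules. Between B3LYP-D3(BJ)/def2-SVP and ωB97M-V/def2-TZVP this step's barrier moves by +5.0 kcal/mol: from 20.2 kcal/mol to 25.2 kcal/mol. The moves of 296 steps computed alike in its class have the median +4.1 kcal/mol; between +3.0 kcal/mol and +6.4 kcal/mol fall eight of ten moves: this step lies inside that span. What carries over to a next step computed alike is the barrier at B3LYP-D3(BJ)/def2-SVP plus the class's median, with an allowance of 2.3 kcal/mol, as an estimate of the barrier at ωB97M-V/def2-TZVP: in eight of ten cases or more a counted step stayed within the allowance. Taken as it is, this step's barrier at B3LYP-D3(BJ)/def2-SVP misses the one at ωB97M-V/def2-TZVP by 5.0 kcal/mol; the sum comes to 24.3 kcal/mol with the median, 0.9 kcal/mol away: within the allowance. The 296 steps counted include this step.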